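Let me take this one slowly. What could the forecaster see, and what not? It saw the two drawn molecules, the product ring, and the bonds that change. It saw no energy, no length, no bond order.

I start where it started, with the structures. Partner A is `[O-:7][N+:9]#[C:2]Cl`, which bears C2, O7 and N9, and partner B is `[CH2:6]=[C:5](Cl)C(=O)OC`, which bears C5 and C6. In partner A a chlorine sits on C2, then comes N9, then O7 with its formal negative charge. In partner B the atom C5 carries a chlorine and the ester group. C6 is a plain methylene end. The product is `COC(=O)[C@@:5]1(Cl)[CH2:6][C:2](Cl)=[N:9][O:7]1`, a ring of five atoms as drawn. To get there, C2-C6 forms and O7-C5 forms. The carbon-carbon double bond of partner B is drawn single in the product, and the C2-N9 triple bond of partner A is drawn double. I commit to that much.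

Now the forecaster's reasoning. The forecaster reasoned that C5 was the more substituted end of the alkene, and mistook oxygen for the less nucleophilic end of partner A, though in a nitrile oxide the oxygen is the more nucleophilic end. It expected the oxygen-carbon contact to stay the longer of the two at the saddle point. It expected the carbon-carbon contact to be the shorter one. On the energy, the forecaster thought the ester group and the chlorine would pull electron density from the double bond, and that this should keep the electronic cost down. It expected the price of bringing two molecules together to be added on top of that. The forecaster concluded that the free energy barrier should come mainly from that second term. On the look of the saddle point, the forecaster argued that long forming bonds and an almost unchanged C5 should mean an early transition state.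

That is the forecast. Now I go through the calculation, one item at a time.

Geometry comes at the start. At the saddle point the reacting atoms form a ring of five atoms, with the ester carbonyl group s-cis to the reacting C5-C6 double bond. For the carbon-carbon contact the optimised structure has a C2-C6 distance of 2.21 Å at the transition state. The forecast of 2.20 Å for C2-C6 came out 0.01 Å too short, which counts as a hit. For reference, the finished ring shows a C2-C6 distance of 1.50 Å at the product end of the path.

Next the oxygen end. Here I find an O7-C5 distance of 2.55 Å at the transition state. On this second length, the forecast of 2.50 Å for O7-C5 came out 0.05 Å too short, which counts as a hit. The closed ring ends with an O7-C5 distance of 1.41 Å at the product end of the path.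

How far have the bonds come in terms of bond order? A word on definitions: bond orders are Wiberg bond orders in the IAO basis and charges are IAO charges, at B3LYP-D3(BJ)/def2-SVP. With that settled, C2-C6 has covered 27% of the way to its product bond order at the transition state. For the other new bond, O7-C5 has covered 14% of the way to its product bond order. Averaged, the two forming bonds have made 20% of their change in bond order on average. As for where the saddle point lies, the blind forecast that the transition state would be early holds: the saddle point is early.

I also want to know what each molecule pays to reach this geometry. That needs energies, and energies need a convention: what follows is free energy (harmonic, 1 M) at ωB97M-V/def2-TZVP on geometries from B3LYP-D3(BJ)/def2-SVP in the gas phase wherever nothing else is named, with each barrier counted from the separated molecules. Bending the two molecules into shape is uneven: the electronic distortion energy of partner A at B3LYP-D3(BJ)/def2-SVP in the gas phase, 11.0 kcal/mol, is larger than that of partner B, 2.7 kcal/mol. Against this cost stands an electronic interaction energy of -11.8 kcal/mol between the two distorted partners at the transition state at B3LYP-D3(BJ)/def2-SVP in the gas phase. The electronic result is a barrier of 1.8 kcal/mol in electronic energy above the separated molecules at B3LYP-D3(BJ)/def2-SVP in the gas phase.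

Where does the reaction end? The calculation returns a -44.3 kcal/mol reaction energy in free energy (harmonic, 1 M) between the separate, relaxed molecules of the two sides at ωB97M-V/def2-TZVP//B3LYP-D3(BJ)/def2-SVP in the gas phase.

Now the climb itself, the number I kept for the end. The computed result is a barrier of 19.4 kcal/mol in free energy (harmonic, 1 M) above the separated molecules at ωB97M-V/def2-TZVP//B3LYP-D3(BJ)/def2-SVP in the gas phase. Regarding this height, the blind forecast of 21.5 kcal/mol for the barrier in free energy (harmonic, 1 M) above the separated molecules at ωB97M-V/def2-TZVP//B3LYP-D3(BJ)/def2-SVP in the gas phase came out 2.1 kcal/mol too high.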